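Let us put the step on the board: `CC[N+:7](=[CH2:3])[O-:4].C[C:5]#[C:2]CC#N>>CC[N:7]1[CH2:3][C:2](CC#N)=[C:5](C)[O:4]1`. On the left, N7 carries an ethyl group and a positive formal charge, O4 carries a negative formal charge, and C3 is a methylene end double-bonded to N7. On the alkyne, C5 bears a methyl group and C2 bears a methylene that carries the cyano group. Reading across to the right, two bonds form, C3-C2 and O4-C5. C3-N7 drops to a single bond, and C2-C5 drops to a double bond. The product is a ring of five atoms, and walking round it we pass N7, C3, C2, C5 and O4.

The step drawn here, read from left to right, is a 1,3-dipolar cycloaddition of a nitrone to an alkyne.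

The saddle point and the minima on both sides come from optimisation at B3LYP-D3(BJ)/def2-SVP in gas phase. At the saddle point the reacting atoms form a ring of five atoms. Every other level we write up here is a single point on those optimised structures. Two questions are open. How high is the barrier? And how far do that number and the reaction energy differ from one level to the next?

Now for energies. What follows is electronic energy at B3LYP-D3(BJ)/def2-SVP in the gas phase, with each barrier counted from the separated molecules, wherever nothing else is named. We start where the structures come from, and the calculation gives a 6.6 kcal/mol barrier above the separated molecules, in electronic energy at B3LYP-D3(BJ)/def2-SVP in the gas phase. For the step as a whole we write down a reaction energy that comes to -52.0 kcal/mol between the separate, relaxed molecules of the two sides, in electronic energy at B3LYP-D3(BJ)/def2-SVP in the gas phase.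

Next on the board is M06-2X/6-311+G(d,p). The saddle point now stands at a 10.8 kcal/mol barrier above the separated molecules, in electronic energy at M06-2X/6-311+G(d,p)//B3LYP-D3(BJ)/def2-SVP in the gas phase. The step as a whole comes out with a reaction energy that comes to -51.6 kcal/mol between the separate, relaxed molecules of the two sides, in electronic energy at M06-2X/6-311+G(d,p)//B3LYP-D3(BJ)/def2-SVP in the gas phase. Set against B3LYP-D3(BJ)/def2-SVP, M06-2X/6-311+G(d,p)//B3LYP-D3(BJ)/def2-SVP raises the barrier, counted from the separated molecules, by 4.2 kcal/mol; both barriers are in electronic energy in the gas phase.

We take another name, ωB97M-V/def2-TZVP. Here the computed saddle point has an 11.7 kcal/mol barrier above the separated molecules, in electronic energy at ωB97M-V/def2-TZVP//B3LYP-D3(BJ)/def2-SVP in the gas phase. For the two ends of the step we note a reaction energy that comes to -53.3 kcal/mol between the separate, relaxed molecules of the two sides, in electronic energy at ωB97M-V/def2-TZVP//B3LYP-D3(BJ)/def2-SVP in the gas phase. Set against B3LYP-D3(BJ)/def2-SVP, ωB97M-V/def2-TZVP//B3LYP-D3(BJ)/def2-SVP raises the barrier, counted from the separated molecules, by 5.1 kcal/mol; both barriers are in electronic energy in the gas phase.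

Then comes ωB97X-D/6-311+G(d,p). The calculation now has a 12.0 kcal/mol barrier above the separated molecules, in electronic energy at ωB97X-D/6-311+G(d,p)//B3LYP-D3(BJ)/def2-SVP in the gas phase. Beneath it we write a reaction energy that comes to -51.5 kcal/mol between the separate, relaxed molecules of the two sides, in electronic energy at ωB97X-D/6-311+G(d,p)//B3LYP-D3(BJ)/def2-SVP in the gas phase. Set against B3LYP-D3(BJ)/def2-SVP, ωB97X-D/6-311+G(d,p)//B3LYP-D3(BJ)/def2-SVP raises the barrier, counted from the separated molecules, by 5.4 kcal/mol; both barriers are in electronic energy in the gas phase.

The remaining single point keeps that name and swaps the basis set: ωB97X-D/def2-SVP. What we write for the saddle point is a 9.2 kcal/mol barrier above the separated molecules, in electronic energy at ωB97X-D/def2-SVP//B3LYP-D3(BJ)/def2-SVP in the gas phase. The entry for the whole step is a reaction energy that comes to -57.2 kcal/mol between the separate, relaxed molecules of the two sides, in electronic energy at ωB97X-D/def2-SVP//B3LYP-D3(BJ)/def2-SVP in the gas phase. Set against B3LYP-D3(BJ)/def2-SVP, ωB97X-D/def2-SVP//B3LYP-D3(BJ)/def2-SVP raises the barrier, counted from the separated molecules, by 2.6 kcal/mol; both barriers are in electronic energy in the gas phase.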